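`COC(=O)[C:8](S(C)(=O)=O)=[N+:9]=[N-:5].c1coc([C:3]#[CH:1])c1`

I start with what is drawn. C8 is the diazo carbon, and it carries an ester group and a methylsulfonyl group. N9 is joined to C8, and N5 is the terminal nitrogen. In the alkyne, C3 carries a furan ring, and C1 is the terminal carbon with its hydrogen.

The step is `COC(=O)[C:8](S(C)(=O)=O)=[N+:9]=[N-:5].c1coc([C:3]#[CH:1])c1>>COC(=O)[C@:8]1(S(C)(=O)=O)[N:9]=[N:5][C:3](c2ccco2)=[CH:1]1`.

The step drawn here, read from left to right, is a 1,3-dipolar cycloaddition of a diazo compound to an alkyne.

In the product, C8 is bonded to C1 and N5 is bonded to C3, so a ring of five atoms closes. C8-N9 drops to a single bond. C1-C3 goes from a triple bond to a double bond. C8 ends up as a quaternary centre.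

Now the forecast from the structures. The forecaster reasoned, mistakenly, that the ester and sulfonyl groups would make C8 the electrophilic end of the dipole; in a diazo compound that end is the terminal nitrogen, N5. It reasoned that the furan ring would put the highest nucleophilicity on C1. It expected this supposed match to ease the barrier, and it expected the quaternary centre to raise it slightly. The forecaster thought that two new sigma bonds would pay for the lost pi bond and part of the cumulated dipole. It expected the changes at the diazo group and at C8 to temper that gain, but the step should still run strongly downhill.

I need a convention before I need a number: energies are given in electronic energy at ωB97M-V/def2-TZVP//B3LYP-D3(BJ)/def2-SVP in the gas phase, unless something else is named, and a barrier is counted from the separated molecules. I start with the bare climb. The calculation gives a barrier in electronic energy above the separated molecules at ωB97M-V/def2-TZVP//B3LYP-D3(BJ)/def2-SVP in the gas phase that comes to 21.9 kcal/mol. As to the height of this climb, the blind forecast of 17.0 kcal/mol for the barrier in electronic energy above the separated molecules at ωB97M-V/def2-TZVP//B3LYP-D3(BJ)/def2-SVP in the gas phase was 4.9 kcal/mol too low.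

Next I find a barrier in electronic energy with zero-point energy above the separated molecules at ωB97M-V/def2-TZVP//B3LYP-D3(BJ)/def2-SVP in the gas phase that comes to 22.3 kcal/mol. I write down a barrier in enthalpy above the separated molecules at ωB97M-V/def2-TZVP//B3LYP-D3(BJ)/def2-SVP in the gas phase that comes to 22.0 kcal/mol. Then comes a barrier in free energy (harmonic, 1 atm) above the separated molecules at ωB97M-V/def2-TZVP//B3LYP-D3(BJ)/def2-SVP in the gas phase that comes to 34.5 kcal/mol.

The treatment after Grimme gives each vibration an entropy between that of a harmonic oscillator and that of a free rotor, the softer the vibration the closer to the rotor, while zero-point energy and enthalpy stay harmonic. That treatment yields a barrier in free energy (low modes after Grimme, 1 atm) above the separated molecules at ωB97M-V/def2-TZVP//B3LYP-D3(BJ)/def2-SVP in the gas phase that comes to 36.0 kcal/mol.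

The standard state is the last thing to change. The harmonic route ends at a barrier in free energy (harmonic, 1 M) above the separated molecules at ωB97M-V/def2-TZVP//B3LYP-D3(BJ)/def2-SVP in the gas phase that comes to 32.6 kcal/mol. The route after Grimme ends at a barrier in free energy (low modes after Grimme, 1 M) above the separated molecules at ωB97M-V/def2-TZVP//B3LYP-D3(BJ)/def2-SVP in the gas phase that comes to 34.1 kcal/mol.

Now the zero. A second start gives a barrier in electronic energy above the complex of the two partners at ωB97M-V/def2-TZVP//B3LYP-D3(BJ)/def2-SVP in the gas phase that comes to 22.3 kcal/mol. I also note a barrier in free energy (harmonic, 1 M) above the complex of the two partners at ωB97M-V/def2-TZVP//B3LYP-D3(BJ)/def2-SVP in the gas phase that comes to 24.2 kcal/mol.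

The geometry level has its own gap between the two zeros. Counted from the complex of the two partners the barrier in electronic energy at B3LYP-D3(BJ)/def2-SVP in the gas phase is 4.8 kcal/mol higher than counted from the separated molecules. Keep basis-set superposition in mind: with a double-zeta basis, partners that sit close use each other's basis functions, so the complex and the saddle point both come out a few kcal/mol too low relative to the separated molecules.

Now I turn to where the step leads. I note a -42.4 kcal/mol reaction energy in electronic energy between the minima at the two ends of the path at B3LYP-D3(BJ)/def2-SVP in the gas phase. I get a -43.7 kcal/mol reaction energy in electronic energy between the minima at the two ends of the path at ωB97M-V/def2-TZVP//B3LYP-D3(BJ)/def2-SVP in the gas phase. I reach a -47.6 kcal/mol reaction energy in electronic energy between the separate, relaxed molecules of the two sides at ωB97M-V/def2-TZVP//B3LYP-D3(BJ)/def2-SVP in the gas phase. The blind forecast of -42.0 kcal/mol for the reaction energy in electronic energy between the separate, relaxed molecules of the two sides at ωB97M-V/def2-TZVP//B3LYP-D3(BJ)/def2-SVP in the gas phase was 5.6 kcal/mol too high.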